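As drawn, the diene `Cl[C:3]([CH:2]=[CH2:7])=[CH2:5]` carries a chlorine on the internal carbon C3, while its two ends, C7 and C5, are unsubstituted methylene carbons. The alkene `C/[CH:6]=[CH:9]/C#N` bears a methyl group on C6 and a cyano group on C9, placed trans across the double bond. Two bonds form, C7-C6 and C5-C9, and they close the six-membered carbocycle of `C[C@H:6]1[CH2:7][CH:2]=[C:3](Cl)[CH2:5][C@@H:9]1C#N`. Within that change C2-C3 rises to a double bond, and C7-C2, C3-C5 and C6-C9 each drop to a single bond. At the saddle point the reacting atoms form a ring of six atoms, in the endo arrangement.

The forecaster reasoned that a single cyano group would activate the alkene only mildly. It reasoned that the methyl group on C6 would get in the way at one forming bond and would push some electron density into the alkene, so that the acceleration should be damped. The chlorine was thought to be a weak electronic participant. For the reaction energy the forecaster argued that trading two pi bonds for two sigma bonds should release much energy, and that adjacent methyl and cyano groups and the lost conjugation of the nitrile with the alkene should take a little of it back.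

One convention is needed for the energies: what follows is electronic energy at ωB97M-V/def2-TZVP on geometries from B3LYP-D3(BJ)/def2-SVP in the gas phase wherever nothing else is named, with each barrier counted from the separated molecules. The cycloaddition has a barrier in electronic energy above the separated molecules at ωB97M-V/def2-TZVP//B3LYP-D3(BJ)/def2-SVP in the gas phase that comes to 23.1 kcal/mol. The blind forecast of 20.0 kcal/mol for the barrier in electronic energy above the separated molecules at ωB97M-V/def2-TZVP//B3LYP-D3(BJ)/def2-SVP in the gas phase came out 3.1 kcal/mol too low. For the change from the two reactants to the cyclohexene, the calculation finds a -46.4 kcal/mol reaction energy in electronic energy between the separate, relaxed molecules of the two sides at ωB97M-V/def2-TZVP//B3LYP-D3(BJ)/def2-SVP in the gas phase. On this side of the step, the blind forecast of -38.0 kcal/mol for the reaction energy in electronic energy between the separate, relaxed molecules of the two sides at ωB97M-V/def2-TZVP//B3LYP-D3(BJ)/def2-SVP in the gas phase came out 8.4 kcal/mol too high.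

The same saddle point can be quoted in other kinds of energy. Zero-point energy is the vibrational energy that a molecule keeps even in its lowest vibrational state. With that term included, the result is a barrier in electronic energy with zero-point energy above the separated molecules at ωB97M-V/def2-TZVP//B3LYP-D3(BJ)/def2-SVP in the gas phase that comes to 24.9 kcal/mol. As for the enthalpy, going from electronic energy to enthalpy at B3LYP-D3(BJ)/def2-SVP in the gas phase moves the barrier, counted from the separated molecules, by 0.9 kcal/mol, which counts as about the same. The harmonic free energy comes next: going from electronic energy to free energy (harmonic, 1 atm) at B3LYP-D3(BJ)/def2-SVP in the gas phase raises the barrier, counted from the separated molecules, by 14.8 kcal/mol. Treating the low modes after Grimme yields a barrier in free energy (low modes after Grimme, 1 atm) above the separated molecules at ωB97M-V/def2-TZVP//B3LYP-D3(BJ)/def2-SVP in the gas phase that comes to 38.4 kcal/mol. At the other standard state the harmonic treatment has a barrier in free energy (harmonic, 1 M) above the separated molecules at ωB97M-V/def2-TZVP//B3LYP-D3(BJ)/def2-SVP in the gas phase that comes to 36.0 kcal/mol.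

The level can be varied as well: on the geometries optimised at B3LYP-D3(BJ)/def2-SVP, the saddle point's and those of the minima on both sides, the barrier in electronic energy above the separated molecules in the gas phase comes to 17.0 kcal/mol at B3LYP-D3(BJ)/def2-SVP, 15.5 kcal/mol at PBE0-D3(BJ)/def2-SVP, 17.6 kcal/mol at PBE0-D3(BJ)/def2-TZVP and 23.1 kcal/mol at ωB97M-V/def2-TZVP. For the first alternative, set against B3LYP-D3(BJ)/def2-SVP, PBE0-D3(BJ)/def2-SVP//B3LYP-D3(BJ)/def2-SVP lowers the barrier, counted from the separated molecules, by 1.5 kcal/mol, both in electronic energy in the gas phase. With the other basis set, set against B3LYP-D3(BJ)/def2-SVP, PBE0-D3(BJ)/def2-TZVP//B3LYP-D3(BJ)/def2-SVP moves the barrier, counted from the separated molecules, by 0.6 kcal/mol, which counts as about the same, both in electronic energy in the gas phase. Two continuum media remain. Going from the gas phase to a conductor-like polarizable continuum model of toluene at B3LYP-D3(BJ)/def2-SVP, in electronic energy, moves the barrier, counted from the separated molecules, by 0.4 kcal/mol, which counts as about the same. Going from the gas phase to a conductor-like polarizable continuum model of acetonitrile at B3LYP-D3(BJ)/def2-SVP, in electronic energy, moves the barrier, counted from the separated molecules, by 0.9 kcal/mol, which counts as about the same.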